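How does this reaction run, from the two starting molecules to the ring?

Let us begin at the reactant end of the path, with the reaction as drawn: `COC(=O)[CH:5]=[N+:1]=[N-:8].CN(C)C(=O)[C:6]#[CH:3]>>COC(=O)[C@@H:5]1[N:1]=[N:8][CH:3]=[C:6]1C(=O)N(C)C`. As drawn, from left to right, this step is a 1,3-dipolar cycloaddition of a diazo compound to an alkyne.

Take the diazo compound, `COC(=O)[CH:5]=[N+:1]=[N-:8]`, along its chain. C5 carries the ester group and one hydrogen and is doubly bonded to N1, which bears the formal positive charge; N1 is doubly bonded in turn to N8, the end atom, which bears the formal negative charge. In the alkyne, `[CH:3]#[C:6]C(=O)N(C)C`, C6 carries the dimethylamide group, C3 carries one hydrogen, and the two are joined by a triple bond.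

Now compare the right-hand side. The product `COC(=O)[C@@H:5]1[N:1]=[N:8][CH:3]=[C:6]1C(=O)N(C)C` holds a ring of five atoms, C5, N1, N8, C3 and C6, with the ester group still on C5 and the dimethylamide group still on C6. Two bonds form: C5-C6 and N8-C3. C5-N1 drops to a single bond, and C6-C3 drops to a double bond. N1-N8 is drawn double on both sides. Both hydrogens stay where they are: one on C5, one on C3.

The drawing alone leaves two things open: where the transition state lies on the path, and how the two new bonds pace each other. For the numbers from here on, two conventions apply. Energies are given in electronic energy at B3LYP-D3(BJ)/def2-SVP in the gas phase and a barrier is counted from the complex of the two partners, unless something else is named. Bond orders are Wiberg bond orders in the IAO basis.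

Start with the atom pairs of the new bonds, C5 with C6 and N8 with C3. 4% into the stretch of the path in which the bonds change, the electronic energy at B3LYP-D3(BJ)/def2-SVP in the gas phase stands at 12.8 kcal/mol above the complex of the two partners; C5-C6 is 2.64 Å long (bond order 0.06), N8-C3 is 2.47 Å long (0.08).

Where does the transition state lie? The transition state comes at 37% of the stretch of the path in which the bonds change. In the calculation, the climb to it comes out as a 22.4 kcal/mol barrier at B3LYP-D3(BJ)/def2-SVP in the gas phase, in electronic energy, above the complex of the two partners. Next to it stands a 24.2 kcal/mol barrier at ωB97M-V/def2-TZVP//B3LYP-D3(BJ)/def2-SVP in the gas phase, in electronic energy, above the complex of the two partners.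

How far have the forming bonds come at that point? The two forming bonds have made 30% of their change in bond order at the transition state, on average: by that measure (under 40% early, over 60% late) it is early; where it lies on the way, in per cent of the stretch, is another measure. Which of C5-C6 and N8-C3 has come further there? N8-C3 and C5-C6 are about equally far along at the transition state.

Do C5-C6 and N8-C3 change together or one after the other? Along the path N8-C3 and C5-C6 change together. Bond by bond, C5-C6 is half changed at 52% of the stretch of the path in which the bonds change, and N8-C3 is half changed at 52% of that stretch. Along the path the bonds change in one stage.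

Turn once more to C5-C6 and N8-C3, the two bonds of the new ring. 98% into the stretch of the path in which the bonds change, the electronic energy at B3LYP-D3(BJ)/def2-SVP in the gas phase stands at 26.3 kcal/mol below the complex of the two partners; C5-C6 is 1.57 Å long (bond order 0.94), N8-C3 is 1.52 Å long (1.03). The point at 98% of that stretch is not the path's end: its energy stands 9.5 kcal/mol above the minimum at the product end of the path. The whole step has a -35.8 kcal/mol reaction energy at B3LYP-D3(BJ)/def2-SVP in the gas phase, in electronic energy, between the minima at the two ends of the path.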